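`CC(=O)OCC[C@@:8]1([Cl:3])[N:5]=[N:7]1`

Read off the structures as drawn, one carbon carries all the groups at the reacting centre: C8 bears a chlorine atom, Cl3, and a side chain that ends in an ester group, and it is also a member of a ring with two nitrogen atoms: `CC(=O)OCC[C@@:8]1([Cl:3])[N:5]=[N:7]1>>CC(=O)OCC[C:8][Cl:3].[N:5]#[N:7]`. As drawn, from left to right, this step is a loss of dinitrogen from a diazirine to a carbene. The ring of the reactant has three members, one carbon and two nitrogens. Its carbon is C8, and its nitrogens, N5 and N7, are joined to each other by a double bond and to C8 by one single bond each. Neither nitrogen bears any other substituent. C8 carries no hydrogen: its four bonds go to N5, N7, Cl3 and a methylene group of the side chain. That chain runs through two methylene groups to the ester oxygen, and the carbonyl carbon of the ester bears a methyl group. No atom of the chain carries a label in the reaction, and the chain is drawn unchanged on both sides. No formal charge is drawn on any atom, on either side. The drawing fixes the two ends of the step and leaves open how far each bond has changed at any point between them. One molecule stands on the left and two on the right. Two bonds break, C8-N5 and C8-N7, and the ring is lost. N5 and N7 depart as a separate neutral molecule, joined by a triple bond. C8 now bears two substituents, Cl3 and the side chain, and is the carbene centre of the product. Gas phase, electronic energies, barriers from the reactant at its lowest located minimum; the geometries come from B3LYP-D3(BJ)/def2-SVP. +0.4 kcal/mol: by so much this step's barrier moves from B3LYP/def2-SVP, 34.7 kcal/mol, to B3LYP-D3(BJ)/def2-SVP, 35.1 kcal/mol. Among the 56 steps of its class computed alike the median move is -0.2 kcal/mol; between -0.9 kcal/mol and +0.7 kcal/mol lie eight of ten: this step lies inside that span. The class's median move, -0.2 kcal/mol, is small: what counts on a next step of this class computed alike is the allowance: the barrier at B3LYP/def2-SVP with the median added came within 0.9 kcal/mol of the barrier at B3LYP-D3(BJ)/def2-SVP in eight of ten or more of these steps. For this step the sum is 34.5 kcal/mol and the barrier at B3LYP-D3(BJ)/def2-SVP 35.1 kcal/mol: 0.6 kcal/mol apart, within the allowance; without the median added the miss is 0.4 kcal/mol; this step is one of the 56 steps counted.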